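On seeing the structures, the forecaster thought of a hydrogen that would have to shift between two directly bonded heteroatoms. The reactant is `O[C@@H]1CC/[C:1]1=[N:4]/[OH:9]`, a four-membered carbon ring that carries a hydroxyl group on one carbon and, on the neighbouring carbon C1, a double bond to N4; N4 is bonded to O9, and O9 holds H9. The product is `O[C@@H]1CC[C+:1]1[NH:4][O-:9]`, drawn with a positive formal charge on C1 and a negative one on O9. Between the two pictures O9-H9 breaks and N4-H9 forms, and the reacting atoms N4, O9 and H9 make a ring of three at the saddle point.

The forecaster reasoned that such a three-centre arrangement would bend both partial bonds to H9 away from the directions of the lone pairs on oxygen and nitrogen. It reasoned that the accepting lone pair on N4 would point poorly toward the hydroxyl hydrogen, and that the nitrogen-oxygen distance would allow no linear transfer. The forecaster held that shifts of this kind should be among the costliest hydrogen transfers, so a high barrier was expected. The forecaster argued that the four-membered ring would do nothing to ease the transfer. On geometry, the forecaster judged the product to be the less stable tautomer, so it expected the forming bond to nitrogen to be the shorter of the two partial bonds. Both were expected to be stretched beyond ordinary bond lengths. As to position, the forecaster guessed a central transition state.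

The geometry comes first. The calculation gives an O9-H9 distance of 0.98 Å in the reactant as the data set optimised it, and for the bond that replaces it an N4-H9 distance of 1.04 Å in the product as the data set optimised it. At the saddle point the calculation places H9 between its two partners, with 1.13 Å for N4-H9 and 1.31 Å for O9-H9 at the transition state.

How far has each bond changed there? A convention is needed for that question: by bond order is meant the Wiberg bond order in the IAO basis, by charge the IAO charge, at B3LYP-D3(BJ)/def2-SVP on the data set's geometries. The calculation gives an N4-H9 bond order of 0.55 at the transition state and an O9-H9 bond order of 0.28. Expressed as shares of the whole change, N4-H9 stands at 64% of its change in bond order, and O9-H9 stands at 72% of its change in bond order. For the carbon-nitrogen bond the calculation gives an N4-C1 bond order of 1.73. The charges describe the same picture: the calculation assigns -0.44 e on O9 in the reactant as the data set optimised it and -0.55 e on O9 at the transition state. For the hydrogen it assigns 0.37 e on H9 in the reactant as the data set optimised it and 0.39 e on H9 at the transition state.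

The energies need their convention as well: the level is B97-D3/def2-mSVP in the gas phase and the energies are given in electronic energy, unless something else is named; a barrier is counted from the reactant as the data set optimised it. The energies at B97-D3/def2-mSVP are those of the data set of Grambow, Pattanaik and Green; the set checked that the motion of the imaginary mode fits the bonds that change and reports no path followed down from the saddle point; bond orders, charges and any energy named at B3LYP-D3(BJ)/def2-SVP are ours, on the data set's geometries. For the forward direction the calculation gives a barrier of 51.1 kcal/mol in electronic energy at B97-D3/def2-mSVP in the gas phase (above the reactant as the data set optimised it). The two sides are separated by a reaction energy of 5.0 kcal/mol in electronic energy at B97-D3/def2-mSVP in the gas phase (between the two sides as the data set optimised them). For the way back the calculation gives a reverse barrier of 46.1 kcal/mol in electronic energy at B97-D3/def2-mSVP in the gas phase (above the product as the data set optimised it). On the same geometries, the second functional yields a barrier of 54.4 kcal/mol in electronic energy at B3LYP-D3(BJ)/def2-SVP//B97-D3/def2-mSVP in the gas phase (above the reactant as the data set optimised it).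

The verdicts can now be taken item by item. On the height of the barrier: the blind forecast of 52.0 kcal/mol for the barrier in electronic energy at B97-D3/def2-mSVP in the gas phase (above the reactant as the data set optimised it) came out 0.9 kcal/mol too high, which counts as a hit. On the forming bond: the blind forecast of 1.22 Å for N4-H9 at the transition state came out 0.09 Å too long, which counts as a hit. On the breaking bond: the forecast of 1.28 Å for O9-H9 came out 0.03 Å too short, which counts as a hit. On the position of the saddle point: the blind forecast that the transition state would be central does not hold: the saddle point is late.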